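I read the drawing before anything else: `O=c1o[cH:6][cH:2][cH:8][cH:1]1.COC(=O)[C:4](Cl)=[CH2:3]>>COC(=O)[C@:4]1(Cl)[C@H:6]2OC(=O)[C@H:1]([CH:8]=[CH:2]2)[CH2:3]1`. In `O=c1[cH:1][cH:8][cH:2][cH:6]o1`, C6 is bonded to the ring oxygen. C1 is bonded to the carbonyl carbon of the ring. In `[CH2:3]=[C:4](Cl)C(=O)OC`, C4 carries a chlorine and the ester group, and C3 is the methylene end.

I commit to the bond changes. Two bonds must form: C1-C3 and C6-C4. C1-C8, C2-C6 and C3-C4 each drop to a single bond. C8-C2 rises to a double bond.

As drawn, from left to right, this step is a Diels-Alder reaction of a 2-pyrone with an alkene.

Now the calculation. The saddle point and the minima on both sides were optimised at B3LYP-D3(BJ)/def2-SVP. Every other level here is a single point on those geometries. The shape at the saddle point is s-cis: the non-reacting carbonyl group on C4 has its oxygen on the same side of its bond to C4 as the double bond C3-C4.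

I have three open questions. What does each other level do to the barrier? How high is the barrier at each level? What is the reaction energy at each level?

Energies are given in electronic energy at B3LYP-D3(BJ)/def2-SVP in the gas phase, unless something else is named, and a barrier is counted from the separated molecules.

I take the shifts one level at a time, beginning with the first single point: in electronic energy in the gas phase, the change from B3LYP-D3(BJ)/def2-SVP to M06-2X/6-311+G(d,p)//B3LYP-D3(BJ)/def2-SVP raises the barrier, counted from the separated molecules, by 2.2 kcal/mol. I keep the functional and change the basis set: in electronic energy in the gas phase, the change from B3LYP-D3(BJ)/def2-SVP to M06-2X/6-31G(d)//B3LYP-D3(BJ)/def2-SVP raises the barrier, counted from the separated molecules, by 1.3 kcal/mol. Now I take another functional, with the basis set of the geometry's own level: in electronic energy in the gas phase, the change from B3LYP-D3(BJ)/def2-SVP to ωB97X-D/def2-SVP//B3LYP-D3(BJ)/def2-SVP raises the barrier, counted from the separated molecules, by 3.7 kcal/mol. I keep that functional and change the basis set once more: in electronic energy in the gas phase, the change from B3LYP-D3(BJ)/def2-SVP to ωB97X-D/def2-TZVP//B3LYP-D3(BJ)/def2-SVP raises the barrier, counted from the separated molecules, by 8.3 kcal/mol.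

Now I turn to the barriers themselves. Level after level on the same structures (the saddle point and the minima on both sides, from B3LYP-D3(BJ)/def2-SVP), the barrier in electronic energy above the separated molecules in the gas phase reads 13.2 kcal/mol at B3LYP-D3(BJ)/def2-SVP, 15.4 kcal/mol at M06-2X/6-311+G(d,p), 14.5 kcal/mol at M06-2X/6-31G(d), 16.9 kcal/mol at ωB97X-D/def2-SVP and 21.5 kcal/mol at ωB97X-D/def2-TZVP.

The reaction energies remain, in the same order of levels. The geometry's own level comes with a reaction energy of -25.4 kcal/mol in electronic energy between the separate, relaxed molecules of the two sides at B3LYP-D3(BJ)/def2-SVP in the gas phase. The first single point has a reaction energy of -29.6 kcal/mol in electronic energy between the separate, relaxed molecules of the two sides at M06-2X/6-311+G(d,p)//B3LYP-D3(BJ)/def2-SVP in the gas phase. Next comes a reaction energy of -31.5 kcal/mol in electronic energy between the separate, relaxed molecules of the two sides at M06-2X/6-31G(d)//B3LYP-D3(BJ)/def2-SVP in the gas phase. The other functional then gives a reaction energy of -32.1 kcal/mol in electronic energy between the separate, relaxed molecules of the two sides at ωB97X-D/def2-SVP//B3LYP-D3(BJ)/def2-SVP in the gas phase. I close with a reaction energy of -25.2 kcal/mol in electronic energy between the separate, relaxed molecules of the two sides at ωB97X-D/def2-TZVP//B3LYP-D3(BJ)/def2-SVP in the gas phase.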